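In `CC[C@@:5]1(c2ccccc2OC)[CH2:8][C:4](=O)[O:1]1>>CC[C:5](c1ccccc1OC)=[CH2:8].O=[C:4]=[O:1]`, the bonds to be broken are C8-C4 and C5-O1, and the bonds to be made double are C8-C5 and O1-C4. As drawn, from left to right, this step is a loss of carbon dioxide from a beta-lactone ([2+2] cycloreversion to an alkene).

The reactant carries a four-membered ring. Going round that ring, one meets O1, C4, C8 and C5, and all four reacting atoms are ring atoms. C4 is the carbonyl carbon: it bears a doubly bonded oxygen outside the ring and single bonds to O1 and C8. C8 is a methylene carbon between C4 and C5, with two hydrogens and no other substituent. C5 is the one stereocentre of the reactant. It bears O1, C8, an ethyl group and a benzene ring, and that benzene ring has a methoxy group on the carbon next to its point of attachment. The ethyl group and the methoxy-substituted benzene ring stay attached to C5, and no bond within them is on the list of changes.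

C8-C4 breaks, and C5-O1 breaks. These two bonds lie opposite each other in the ring and share no atom, so the ring comes apart into two molecules. C8-C5 rises to a double bond, which makes C8 a methylene end and leaves C5 with the ethyl group and the benzene ring as its two substituents, and C5 is a stereocentre no longer. O1-C4 rises to a double bond, which gives C4 two double bonds to oxygen, in carbon dioxide.

Barriers from the reactant at its lowest located minimum, in electronic energy, in the gas phase, on geometries optimised at B3LYP-D3(BJ)/def2-SVP. At M06-2X/def2-TZVP this step's barrier is 38.4 kcal/mol, at ωB97M-V/def2-TZVP 38.4 kcal/mol: a move by 0.0 kcal/mol. That move has a median of -0.6 kcal/mol in its class (167 steps computed alike) and runs from -1.2 kcal/mol to 0.0 kcal/mol in eight of ten: this step lies at the upper edge of that span. Add the class's median to a barrier at M06-2X/def2-TZVP: in eight of ten or more of these steps the sum lay within 0.6 kcal/mol of the barrier at ωB97M-V/def2-TZVP; on a next step of the class allow for as much. On this step itself 38.4 kcal/mol with the median added gives 37.8 kcal/mol, 0.6 kcal/mol from the 38.4 kcal/mol at ωB97M-V/def2-TZVP: within that allowance; with nothing added the two barriers lie 0.0 kcal/mol apart; this step is itself among the 167 steps counted.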